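`C[BH-:6](C)[N+:2](c1cccc(F)c1)=[CH2:9]>>C[B:6](C)[N:2](c1cccc(F)c1)[CH3:9]`

`CC(=O)OC[N+:2]([BH-:6](C)C)=[CH2:9]>>CC(=O)OC[N:2]([B:6](C)C)[CH3:9]`

Each of the two reactions drawn here, read from left to right, is a hydride shift from boron to carbon in the Lewis adduct of a borane and an imine.

The single change between the two structures is the group on N2: the 3-fluorophenyl member has an aromatic ring bonded to N2 through a ring carbon, with fluorine at the meta position, and the acetoxymethyl member has a methylene carbon on N2 that carries the single-bonded oxygen of an acetate ester. Everything else is drawn alike. Each reactant has a four-coordinate, formally negative B6 bearing two methyl groups and H6. B6 is bonded to a formally positive N2, which is double-bonded to the terminal methylene carbon C9. In both members H6-C9 forms and B6-H6 breaks in the same step, and C9-N2 drops to a single bond. The changed group sits on N2, and N2 is bonded to both C9 and B6, the two atoms at which a bond to H6 forms or breaks. N2 keeps its three neighbours throughout. The ring fluorine and the ester group take part in no bond change as drawn. Each product is formally neutral: C9 has become a methyl group on N2, B6 is three-coordinate with its two methyl groups, and N2 bears C9, B6 and the varied group, all by single bonds.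

A gap is called only where it is larger than 1.0 kcal/mol; the numbers compared are barriers at B3LYP-D3(BJ)/def2-SVP in the gas phase; the geometries come from B3LYP-D3(BJ)/def2-SVP for both kinds of energy, the harmonic frequencies from the same level; for either member a barrier is the height above the reactant at its lowest located minimum; the zero-point-corrected energy is the electronic energy plus the zero-point energy of the harmonic vibrations.

In electronic energy the calculation gives 24.5 kcal/mol for the 3-fluorophenyl member and 25.4 kcal/mol for the acetoxymethyl member: the two lie 0.9 kcal/mol apart, too close to call.

In the zero-point-corrected energy, the 3-fluorophenyl member has a barrier of 22.8 kcal/mol and the acetoxymethyl member one of 24.4 kcal/mol: the 3-fluorophenyl member has the lower one, by 1.6 kcal/mol.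

From electronic energy to the zero-point-corrected energy the 3-fluorophenyl member's barrier moves by -1.7 kcal/mol and the acetoxymethyl member's by -1.0 kcal/mol; the acetoxymethyl member's barrier less the 3-fluorophenyl member's makes a gap of +0.9 kcal/mol before the change and of +1.6 kcal/mol after, a move of 0.7 kcal/mol.

Among 115 counted pairs that 80 reactions of the class form, a gap moves by 0.3 kcal/mol in the median where a barrier moves by 1.3 kcal/mol (sizes alone), and by 0.4 kcal/mol or less in eight pairs of ten; the order that is called in electronic energy, in 75 pairs, stands in the zero-point-corrected energy in 72, is turned round in none and is too close to call in 3; this pair is among those counted.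

If a further pair of this class is in question, the gap in the zero-point-corrected energy is estimated as the gap in electronic energy, plus or minus 0.4 kcal/mol in eight cases of ten; a barrier by itself moves by 1.3 kcal/mol in the median, at least twice as far as a gap (0.3 kcal/mol); what is counted is how the change of the kind of energy carries through a pair, not the error of the harmonic treatment.

For this pair the gap's move is 0.7 kcal/mol: beyond the 0.4 kcal/mol of eight in ten; in electronic energy the two are too close to call; in the zero-point-corrected energy the 3-fluorophenyl member has the lower barrier.

How often such an estimate holds was counted on some computed cases of the class; for further cases it may hold less often.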